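`CC(=O)[N-:1][N+:8](C)=[CH2:7].C[CH:2]=[CH2:3]`

C7-C2 and N1-C3 are the two bonds to make in `CC(=O)[N-:1][N+:8](C)=[CH2:7].C[CH:2]=[CH2:3]>>CC(=O)[N:1]1[N:8](C)[CH2:7][C@@H:2](C)[CH2:3]1`. As drawn, from left to right, this step is a 1,3-dipolar cycloaddition of an azomethine imine to an alkene. Nothing has to break outright: C7-N8 drops to a single bond, and C2-C3 drops to a single bond. The dipole, `[CH2:7]=[N+:8](C)[N-:1]C(C)=O`, is a three-atom unit with N8 in the middle. N8 carries the formal positive charge and a methyl group. One end is C7, a methylene carbon double-bonded to N8. The other end is N1, which carries the formal negative charge and an acetyl group. The alkene, `[CH2:3]=[CH:2]C`, is propene: C2 bears a methyl group and one hydrogen, and C3 is the terminal methylene. C7 pairs with the methyl-bearing C2, and N1 pairs with C3. The transition state of this step is endo, with the methyl group as reference group. New in `CC(=O)[N:1]1[CH2:3][C@H:2](C)[CH2:7][N:8]1C` is a five-membered ring of N1, N8, C7, C2 and C3, with both formal charges gone and C2 a stereocentre. Barriers from the separated molecules, in electronic energy, in the gas phase, on geometries optimised at B3LYP-D3(BJ)/def2-SVP. Between B3LYP/def2-SVP and B3LYP-D3(BJ)/def2-SVP this step's barrier moves by -8.4 kcal/mol: from 16.6 kcal/mol to 8.2 kcal/mol. Among the 97 steps of its class computed alike the median move is -9.5 kcal/mol; between -10.3 kcal/mol and -8.2 kcal/mol lie eight of ten: this step lies inside that span. For a next step of this class computed alike: add the class's median to the barrier at B3LYP/def2-SVP and allow for 1.3 kcal/mol: in eight of ten or more of these steps the sum lay that near the barrier at B3LYP-D3(BJ)/def2-SVP. This step's own barriers, 16.6 kcal/mol at B3LYP/def2-SVP and 8.2 kcal/mol at B3LYP-D3(BJ)/def2-SVP, differ by 8.4 kcal/mol; adding the median gives 7.1 kcal/mol and leaves 1.1 kcal/mol: within the allowance. This step is itself among the 97 steps counted.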